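`Cl[C:5]([CH:4]=[CH2:7])=[CH2:2].C/[N:9]=[CH:6]/C1CC1`

Six atoms make up the ring in which the bonds change: C2, C5, C4 and C7 of one molecule, C6 and N9 of the other. The reaction as drawn is `Cl[C:5]([CH:4]=[CH2:7])=[CH2:2].C/[N:9]=[CH:6]/C1CC1>>C[N:9]1[CH2:2][C:5](Cl)=[CH:4][CH2:7][C@@H:6]1C1CC1`.

As drawn, from left to right, this step is a hetero-Diels-Alder reaction of a diene with a heterodienophile.

Two bonds form: C7-C6 and C2-N9. C4-C5 rises to a double bond. C7-C4 drops to a single bond, C5-C2 drops to a single bond, and C6-N9 drops to a single bond. The chlorine stays on C5, the cyclopropyl group stays on C6, and the methyl group stays on N9. The transition state is endo, with the cyclopropyl group as the reference group.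

How high is the saddle point of this step, and which of several correct numbers does the word barrier name? For a start, here the level is ωB97M-V/def2-TZVP//B3LYP-D3(BJ)/def2-SVP in the gas phase, energies are told in electronic energy and a barrier is measured from the separated molecules, save where something else is named. On that footing, the step faces a 27.6 kcal/mol barrier at ωB97M-V/def2-TZVP//B3LYP-D3(BJ)/def2-SVP in the gas phase, in electronic energy, above the separated molecules.

What happens to that number as the vibrations enter? Zero-point energy brings a 29.3 kcal/mol barrier at ωB97M-V/def2-TZVP//B3LYP-D3(BJ)/def2-SVP in the gas phase, in electronic energy with zero-point energy, above the separated molecules. Going from electronic energy to electronic energy with zero-point energy at B3LYP-D3(BJ)/def2-SVP in the gas phase raises the barrier, counted from the separated molecules, by 1.7 kcal/mol. Enthalpy comes next, with a 28.7 kcal/mol barrier at ωB97M-V/def2-TZVP//B3LYP-D3(BJ)/def2-SVP in the gas phase, in enthalpy, above the separated molecules. Going from electronic energy to enthalpy at B3LYP-D3(BJ)/def2-SVP in the gas phase raises the barrier, counted from the separated molecules, by 1.1 kcal/mol. Free energy gives a 42.5 kcal/mol barrier at ωB97M-V/def2-TZVP//B3LYP-D3(BJ)/def2-SVP in the gas phase, in free energy (harmonic, 1 atm), above the separated molecules. The other standard state gives a 40.6 kcal/mol barrier at ωB97M-V/def2-TZVP//B3LYP-D3(BJ)/def2-SVP in the gas phase, in free energy (harmonic, 1 M), above the separated molecules.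

How are the soft vibrations handled? The treatment of low modes after Grimme gives each vibration an entropy between that of a harmonic oscillator and that of a free rotor, closer to the rotor the softer the vibration, and it leaves zero-point energy and enthalpy harmonic. That treatment yields a 43.0 kcal/mol barrier at ωB97M-V/def2-TZVP//B3LYP-D3(BJ)/def2-SVP in the gas phase, in free energy (low modes after Grimme, 1 atm), above the separated molecules. The same treatment at the other standard state yields a 41.1 kcal/mol barrier at ωB97M-V/def2-TZVP//B3LYP-D3(BJ)/def2-SVP in the gas phase, in free energy (low modes after Grimme, 1 M), above the separated molecules. Going from electronic energy to free energy (low modes after Grimme, 1 M) at B3LYP-D3(BJ)/def2-SVP in the gas phase raises the barrier, counted from the separated molecules, by 13.5 kcal/mol.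

What do other functionals make of the same geometries? Level after level on the same structures (the saddle point and the minima on both sides, from B3LYP-D3(BJ)/def2-SVP), the barrier in electronic energy above the separated molecules in the gas phase reads 21.3 kcal/mol at B3LYP-D3(BJ)/def2-SVP, 23.9 kcal/mol at M06-2X/6-31G(d), 26.2 kcal/mol at ωB97X-D/6-311+G(d,p) and 27.6 kcal/mol at ωB97M-V/def2-TZVP. Next, with B3LYP-D3(BJ)/def2-SVP as the reference, M06-2X/6-31G(d)//B3LYP-D3(BJ)/def2-SVP gives a barrier, counted from the separated molecules, that is 2.6 kcal/mol higher, in electronic energy in the gas phase. Likewise, with B3LYP-D3(BJ)/def2-SVP as the reference, ωB97X-D/6-311+G(d,p)//B3LYP-D3(BJ)/def2-SVP gives a barrier, counted from the separated molecules, that is 4.9 kcal/mol higher, in electronic energy in the gas phase.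

What does a continuum around the molecules do to the barrier? Going from the gas phase to a conductor-like polarizable continuum model of acetonitrile at B3LYP-D3(BJ)/def2-SVP, in electronic energy, moves the barrier, counted from the separated molecules, by 0.8 kcal/mol: the two values count as about the same. Next, going from the gas phase to the SMD (solvation model based on density) continuum model of acetonitrile at B3LYP-D3(BJ)/def2-SVP, in electronic energy, moves the barrier, counted from the separated molecules, by 0.2 kcal/mol: the two values count as about the same. Then, going from the gas phase to a conductor-like polarizable continuum model of toluene at B3LYP-D3(BJ)/def2-SVP, in electronic energy, moves the barrier, counted from the separated molecules, by 0.5 kcal/mol: the two values count as about the same. Finally, going from the gas phase to the SMD (solvation model based on density) continuum model of toluene at B3LYP-D3(BJ)/def2-SVP, in electronic energy, moves the barrier, counted from the separated molecules, by 0.0 kcal/mol: the two values count as about the same.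

Where does the step lead? The ring of the product `CN1CC(Cl)=CC[C@@H]1C1CC1` is closed, with the chlorine on its remaining double bond. The step has a reaction energy of -28.4 kcal/mol at B3LYP-D3(BJ)/def2-SVP in the gas phase, in electronic energy, between the minima at the two ends of the path. The calculation gives a reaction energy of -30.3 kcal/mol at ωB97M-V/def2-TZVP//B3LYP-D3(BJ)/def2-SVP in the gas phase, in electronic energy, between the minima at the two ends of the path.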